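`FC(F)(F)/[CH:4]=[CH:5]/[CH:6]=[CH2:3].N#C/[CH:1]=[CH:8]/Cl`

Two carbon-carbon bonds have to be made here, C3-C8 and C4-C1, and none has to be broken outright. The four-carbon chain of `FC(F)(F)/[CH:4]=[CH:5]/[CH:6]=[CH2:3]` carries a trifluoromethyl group on C4 and ends in a plain methylene at C3. The alkene `N#C/[CH:1]=[CH:8]/Cl` carries a cyano group on C1 and a chlorine on C8. When the two ends of the chain meet the two alkene carbons, C3-C6 drops to a single bond, C5-C4 drops to a single bond, C8-C1 drops to a single bond, and C6-C5 rises to a double bond. What comes out is `N#C[C@H]1[C@H](C(F)(F)F)C=CC[C@@H]1Cl`, a cyclohexene with the cyano, trifluoromethyl and chloro groups on three neighbouring ring carbons.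

At the saddle point the reacting atoms form a ring of six atoms, and the approach is the exo one. The structures of the saddle point, of the two starting molecules and of the product were all optimised at B3LYP-D3(BJ)/def2-SVP; every other level only re-evaluates the energy on those structures.

For somebody planning this cycloaddition the questions are plain. How high is the climb from the separated molecules to that saddle point? How far does the answer depend on the level that is asked? For what follows, energies are given in electronic energy at B3LYP-D3(BJ)/def2-SVP in the gas phase, unless something else is named, and a barrier is counted from the separated molecules.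

On the optimised structures themselves the calculation finds a barrier of 14.4 kcal/mol in electronic energy above the separated molecules at B3LYP-D3(BJ)/def2-SVP in the gas phase. Next in line is a barrier of 12.7 kcal/mol in electronic energy above the separated molecules at PBE0-D3(BJ)/def2-SVP//B3LYP-D3(BJ)/def2-SVP in the gas phase. Then there is a barrier of 16.3 kcal/mol in electronic energy above the separated molecules at M06-2X/6-31G(d)//B3LYP-D3(BJ)/def2-SVP in the gas phase. With the other basis set for the same functional comes a barrier of 17.9 kcal/mol in electronic energy above the separated molecules at M06-2X/6-311+G(d,p)//B3LYP-D3(BJ)/def2-SVP in the gas phase. The remaining level yields a barrier of 21.3 kcal/mol in electronic energy above the separated molecules at ωB97M-V/def2-TZVP//B3LYP-D3(BJ)/def2-SVP in the gas phase.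

How much energy is set free once the ring is closed? The geometry's own level has a reaction energy in electronic energy between the separate, relaxed molecules of the two sides at B3LYP-D3(BJ)/def2-SVP in the gas phase that comes to -44.9 kcal/mol. The next level has a reaction energy in electronic energy between the separate, relaxed molecules of the two sides at PBE0-D3(BJ)/def2-SVP//B3LYP-D3(BJ)/def2-SVP in the gas phase that comes to -54.6 kcal/mol. After it stands a reaction energy in electronic energy between the separate, relaxed molecules of the two sides at M06-2X/6-31G(d)//B3LYP-D3(BJ)/def2-SVP in the gas phase that comes to -51.7 kcal/mol. Then comes a reaction energy in electronic energy between the separate, relaxed molecules of the two sides at M06-2X/6-311+G(d,p)//B3LYP-D3(BJ)/def2-SVP in the gas phase that comes to -47.5 kcal/mol. The list closes with a reaction energy in electronic energy between the separate, relaxed molecules of the two sides at ωB97M-V/def2-TZVP//B3LYP-D3(BJ)/def2-SVP in the gas phase that comes to -46.6 kcal/mol.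

Now the shifts of the barrier against the geometry's own level, in the same order. Going from B3LYP-D3(BJ)/def2-SVP to PBE0-D3(BJ)/def2-SVP//B3LYP-D3(BJ)/def2-SVP, in electronic energy in the gas phase, lowers the barrier, counted from the separated molecules, by 1.7 kcal/mol. Going from B3LYP-D3(BJ)/def2-SVP to M06-2X/6-31G(d)//B3LYP-D3(BJ)/def2-SVP, in electronic energy in the gas phase, raises the barrier, counted from the separated molecules, by 1.9 kcal/mol. Going from B3LYP-D3(BJ)/def2-SVP to M06-2X/6-311+G(d,p)//B3LYP-D3(BJ)/def2-SVP, in electronic energy in the gas phase, raises the barrier, counted from the separated molecules, by 3.5 kcal/mol. Going from B3LYP-D3(BJ)/def2-SVP to ωB97M-V/def2-TZVP//B3LYP-D3(BJ)/def2-SVP, in electronic energy in the gas phase, raises the barrier, counted from the separated molecules, by 6.9 kcal/mol.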